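`C=C[C:7]#[N+:4][O-:3].O=C1C=C(Br)C(=O)[CH:2]=[CH:6]1`

Student: When someone quotes the barrier of this cycloaddition, which number do they mean?

Tutor: Look at the ring of five atoms in which the bonds change: C7, N4 and O3 of `C=C[C:7]#[N+:4][O-:3]`, and C2 and C6 of `O=C1C=C(Br)C(=O)[CH:2]=[CH:6]1`. C7-C2 forms and O3-C6 forms, and the product `C=C[C:7]1=[N:4][O:3][C@@H:6]2C(=O)C=C(Br)C(=O)[C@H:2]12` holds a new five-membered ring joined to the six-membered ring along C2-C6. C7-N4 drops to a double bond. C2-C6 drops to a single bond. There is one saddle point here, yet several correct numbers belong to it. How high is it, and in which kind of energy, at which level, in which medium?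

We need a convention: what follows is electronic energy at ωB97M-V/def2-TZVP on geometries from B3LYP-D3(BJ)/def2-SVP in the gas phase wherever nothing else is named, with each barrier counted from the separated molecules. On that footing the calculation gives a barrier in electronic energy above the separated molecules at ωB97M-V/def2-TZVP//B3LYP-D3(BJ)/def2-SVP in the gas phase that comes to 8.8 kcal/mol.

Now we go through the kinds of energy in turn. Zero-point energy is the vibrational energy that a molecule keeps even in its lowest vibrational state. With it included we have a barrier in electronic energy with zero-point energy above the separated molecules at ωB97M-V/def2-TZVP//B3LYP-D3(BJ)/def2-SVP in the gas phase that comes to 9.6 kcal/mol. The thermal terms lead to a barrier in enthalpy above the separated molecules at ωB97M-V/def2-TZVP//B3LYP-D3(BJ)/def2-SVP in the gas phase that comes to 9.1 kcal/mol. What does the free energy do? The computed answer is that going from electronic energy to free energy (harmonic, 1 atm) at B3LYP-D3(BJ)/def2-SVP in the gas phase raises the barrier, counted from the separated molecules, by 13.8 kcal/mol. For the same saddle point this means a barrier in free energy (harmonic, 1 atm) above the separated molecules at ωB97M-V/def2-TZVP//B3LYP-D3(BJ)/def2-SVP in the gas phase that comes to 22.5 kcal/mol. Treating the low modes differently yields a barrier in free energy (low modes after Grimme, 1 atm) above the separated molecules at ωB97M-V/def2-TZVP//B3LYP-D3(BJ)/def2-SVP in the gas phase that comes to 23.3 kcal/mol. The standard state matters too, and there one finds a barrier in free energy (harmonic, 1 M) above the separated molecules at ωB97M-V/def2-TZVP//B3LYP-D3(BJ)/def2-SVP in the gas phase that comes to 20.6 kcal/mol.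

Next, keep the geometries and change the level. Side by side, the barrier in electronic energy above the separated molecules in the gas phase, always with the saddle point and the minima on both sides as optimised at B3LYP-D3(BJ)/def2-SVP, comes to 4.0 kcal/mol at B3LYP-D3(BJ)/def2-SVP, 3.8 kcal/mol at PBE0-D3(BJ)/def2-SVP, 6.8 kcal/mol at PBE0-D3(BJ)/def2-TZVP, 11.5 kcal/mol at ωB97X-D/def2-TZVP and 8.8 kcal/mol at ωB97M-V/def2-TZVP. Against the geometry's own level, going from B3LYP-D3(BJ)/def2-SVP to PBE0-D3(BJ)/def2-SVP//B3LYP-D3(BJ)/def2-SVP, in electronic energy in the gas phase, moves the barrier, counted from the separated molecules, by 0.2 kcal/mol, which counts as about the same. With the other basis, going from B3LYP-D3(BJ)/def2-SVP to PBE0-D3(BJ)/def2-TZVP//B3LYP-D3(BJ)/def2-SVP, in electronic energy in the gas phase, raises the barrier, counted from the separated molecules, by 2.8 kcal/mol. Further, going from B3LYP-D3(BJ)/def2-SVP to ωB97X-D/def2-TZVP//B3LYP-D3(BJ)/def2-SVP, in electronic energy in the gas phase, raises the barrier, counted from the separated molecules, by 7.5 kcal/mol.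

The medium remains. For acetonitrile, going from the gas phase to a conductor-like polarizable continuum model of acetonitrile at B3LYP-D3(BJ)/def2-SVP, in electronic energy, raises the barrier, counted from the separated molecules, by 1.8 kcal/mol, and going from the gas phase to the SMD (solvation model based on density) continuum model of acetonitrile at B3LYP-D3(BJ)/def2-SVP, in electronic energy, raises the barrier, counted from the separated molecules, by 2.1 kcal/mol. For toluene, going from the gas phase to a conductor-like polarizable continuum model of toluene at B3LYP-D3(BJ)/def2-SVP, in electronic energy, moves the barrier, counted from the separated molecules, by 0.9 kcal/mol, which counts as about the same, and going from the gas phase to the SMD (solvation model based on density) continuum model of toluene at B3LYP-D3(BJ)/def2-SVP, in electronic energy, raises the barrier, counted from the separated molecules, by 2.2 kcal/mol.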